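`O=[C:2]1[CH:7]=[C:3](C(F)(F)F)[C@@H:9]1C(F)F`

Both reactants are four-membered rings that hold a ketone and a ring double bond. C2 is the carbonyl carbon, C7 carries one hydrogen and a double bond to C3, C3 carries a trifluoromethyl group, and C9 is the saturated ring carbon that carries one hydrogen and the group that varies: difluoromethyl in `O=[C:2]1[CH:7]=[C:3](C(F)(F)F)[C@@H:9]1C(F)F` and tert-butyl in `CC(C)(C)[C@H:9]1[C:2](=O)[CH:7]=[C:3]1C(F)(F)F`. The varied group thus sits on an atom that loses a bond, for C2-C9 breaks. In the same step C2-C7 rises to a double bond, C3-C9 rises to a double bond and C7-C3 drops to a single bond, so the ring opens to a ketene with C2 as its central carbon.

The forecaster reasoned that the group on C9 would rotate inward toward the ketene chain in both members. It reasoned that the ring opening alone would have a similar intrinsic cost for the two. The forecaster argued that the difluoromethyl group would take up electron density into its low-lying carbon-fluorine antibonding orbitals as C2-C9 broke. The forecaster expected the tert-butyl group to have no such orbital and to press three methyl groups toward the ketene carbons and C3. It judged that this inward turn would add a penalty to the tert-butyl path. The forecaster concluded that the difluoromethyl member would have the lower barrier, and it guessed a figure for the gap between the two.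

The level is ωB97M-V/def2-TZVP//B3LYP-D3(BJ)/def2-SVP in the gas phase and the energies are given in electronic energy, unless something else is named; a barrier is counted from the minimum at the reactant end of the path. The blind forecast that the difluoromethyl member would have the lower barrier holds: the barrier in electronic energy above the minimum at the reactant end of the path at ωB97M-V/def2-TZVP//B3LYP-D3(BJ)/def2-SVP in the gas phase for the difluoromethyl member, 29.4 kcal/mol, is lower than that for the tert-butyl member, 33.2 kcal/mol. As for the size of the gap, the blind forecast of 9.0 kcal/mol for the gap by which the difluoromethyl member would lie below the other, both barriers taken in electronic energy above the minimum at the reactant end of the path at ωB97M-V/def2-TZVP//B3LYP-D3(BJ)/def2-SVP in the gas phase, came out 5.2 kcal/mol too large. In the calculation, the barrier in electronic energy above the minimum at the reactant end of the path at ωB97M-V/def2-TZVP//B3LYP-D3(BJ)/def2-SVP in the gas phase of the tert-butyl member lies 3.8 kcal/mol above that of the difluoromethyl member.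

Next come the transition states. The bond orders are of Wiberg's kind, in the IAO basis and the charges are IAO charges, at B3LYP-D3(BJ)/def2-SVP. The varied group sits on C9, and the bond to ask about is C2-C9. C2-C9 at the transition state of the difluoromethyl member, 2.18 Å, and that bond at the transition state of the tert-butyl member, 2.16 Å, are about the same. Then there is the place of each saddle point on the path: the transition state of the difluoromethyl member is late, while the transition state of the tert-butyl member is central. The atom with the varied group comes next: the charge on C9 at the transition state of the tert-butyl member, -0.21 e, is more positive than that at the transition state of the difluoromethyl member, -0.28 e. At the carbonyl end of the breaking bond, the charge on C2 at the transition state of the difluoromethyl member, 0.43 e, is more positive than that at the transition state of the tert-butyl member, 0.40 e.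

The step ends at the open ketenes, and the reaction energy in electronic energy between the minima at the two ends of the path at ωB97M-V/def2-TZVP//B3LYP-D3(BJ)/def2-SVP in the gas phase for the difluoromethyl member, -3.0 kcal/mol, is lower than that for the tert-butyl member, 0.9 kcal/mol. For the method of the optimised geometries, the difluoromethyl member shows a barrier for the difluoromethyl member of 26.8 kcal/mol in electronic energy above the minimum at the reactant end of the path at B3LYP-D3(BJ)/def2-SVP in the gas phase. The tert-butyl member shows a barrier for the tert-butyl member of 30.3 kcal/mol in electronic energy above the minimum at the reactant end of the path at B3LYP-D3(BJ)/def2-SVP in the gas phase.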